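A: Here is the step as drawn: `O[C:6]1([O+:1]=[CH-:4])CC1>>O[C:6]1([CH:4]=[O:1])CC1`. On seeing it, the forecaster thought of a shift of C6 from oxygen to the neighbouring carbon. It reasoned that a reactant with formal charges on O1 and C4 should hold a great deal of energy, and that the aldehyde should lie well beneath it.

B: Before the reasoning goes on, what do the drawings themselves say?

A: In the reactant `[CH-:4]=[O+:1][C:6]1(O)CC1` the ring carbon C6 carries a hydroxyl group and O1, and O1 is bonded to C4. In the product `[O:1]=[CH:4][C:6]1(O)CC1` C6 is bonded to C4. C6-O1 breaks and C6-C4 forms. The reacting atoms are C6, O1 and C4.

B: And what did the forecaster make of the climb?

A: The forecaster argued that C6 would only have to swing over to the adjacent atom, so the barrier should be small. It thought the cyclopropane bonds would favour migration of this carbon. It also reasoned that the hydroxyl group should stabilise any positive character on C6 as the old bond lengthens.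

B: What geometry did it picture?

A: The forecaster inferred that the transition state should look like the reactant, since the reactant was expected to lie so much above the product. It expected the old bond to be stretched only a little, and it expected the new bond to be still long.

The data set of Grambow, Pattanaik and Green gives the saddle point and the energies at ωB97X-D3/def2-TZVP: electronic energies in the gas phase, each side as the set optimised it. Ours, at B3LYP-D3(BJ)/def2-SVP on the set's geometries, are the bond orders (Wiberg, IAO basis), the IAO charges and any energy named at that level. The set checked that the motion of the imaginary mode fits the bonds that change, and it reports no path followed down from the saddle point. In the set the step runs the other way round, from the side told here as the product; the barrier at the set's level is counted from the set's own energies of the saddle point and of the side told here as the reactant.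

B: Take the breaking bond, then.

A: The optimised structures have C6-O1 at 1.45 Å in the reactant and C6-O1 at 1.81 Å at the transition state. On that stretch: the forecast of 1.62 Å for C6-O1 came out 0.19 Å too short.

B: And the forming bond?

A: The saddle point shows C6-C4 at 1.98 Å, beside C6-C4 at 1.47 Å in the product. The blind forecast of 2.05 Å for C6-C4 at the transition state came out 0.07 Å too long, which counts as a hit.

B: Is it a proper saddle point?

A: It has a single imaginary frequency of 1040i cm-1.

B: What do the bond orders there say?

A: They come out as a C6-O1 bond order of 0.37 at the transition state and a C6-C4 bond order of 0.37. Counted as shares: C6-O1 has made 62% of its change in bond order, and C6-C4 has made 36% of its change in bond order. The two forming and breaking bonds have made 49% of their change in bond order on average. As to where the saddle point stands, the blind forecast that the transition state would be early does not hold: the saddle point is central.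

B: Now the energies. What of the two sides?

A: The calculation finds a reaction energy that comes to -67.4 kcal/mol. For the way back there is a 123.9 kcal/mol reverse barrier above the product.

B: And how high is the forward climb?

A: The step has a 56.5 kcal/mol barrier above the reactant. Against that number, the blind forecast of 9.0 kcal/mol for the barrier came out 47.5 kcal/mol too low.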